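One bond must be made and one broken in `n1nc(COc2c(c(n([n:1]c2)CCCC)=O)Cl)oc1-c1ccc(F)cc1.C[CH2:2][Br:6]>>c1(F)ccc(-c2oc(COc3c(Cl)c(=O)n(CCCC)[n+:1]([CH2:2]C)c3)nn2)cc1.[Br-:6]`: N1-C2 forms and C2-Br6 breaks. The change drawn is an SN2 attack on an alkyl halide by a pyridine-type ring nitrogen. The substrate holds a six-membered ring with two adjacent nitrogen atoms, one of them carrying the butyl group, the other carrying no substituent. In the product N1 carries the ethyl group and a formal positive charge, and Br6 stands alone as bromide. The left side is two neutral molecules; the right side is a cation and an anion.

How high does the saddle point between these two sides lie? And once a height is in hand, to which kind of energy does it belong, and what is its zero? One saddle point can carry several numbers under the name of barrier, all of them correct, and a reader has to know which one is meant.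

The convention of this discussion comes first: gas-phase electronic energy is meant, measured from the isolated molecules, unless noted. A neural network potential named OrbMol v2 produced the coordinates and energies. On that footing the transition state of the step has a 37.1 kcal/mol barrier, in electronic energy, above the isolated molecules. The barrier belongs to a single initial conformer.

The first variable is the kind of energy. In the treatment of low modes after Grimme, each vibration's entropy lies between that of a harmonic oscillator and that of a free rotor, closer to the rotor the softer the vibration, while zero-point energy and enthalpy stay harmonic. Treated so, the same saddle point has a 50.7 kcal/mol barrier, in free energy (1 atm, 298 K, Grimme's treatment of low modes), above the isolated molecules. The barrier counted from the isolated molecules rises by 13.6 kcal/mol once free energy replaces electronic energy.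

The second variable is the zero. Two partners offer two candidates for it, and the choice belongs to a quoted number as much as the kind of energy does. In electronic energy the same saddle point also has a 40.8 kcal/mol barrier, in electronic energy, above the partners' complex. Counting from the partners' complex instead of the separated molecules puts 3.7 kcal/mol on the electronic barrier. In free energy, on this second zero, the saddle point has a 42.7 kcal/mol barrier, in free energy, above the complex of the two partners. The potential aims to copy ωB97M-V with def2-TZVPD.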